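Let us put the ring on the board and read it as drawn: `C1C[CH2:4][O:9]CO1`. It is a six-membered ring with two oxygens, and these are separated by one methylene carbon. C4 is a ring methylene. It carries H4a and H4b, it is bonded to O9 on one side and to another ring methylene on the other. On the product side we draw `C1C[C-:4]=[O+:9]CO1` and `[H][H]`. So C4-H4a breaks, C4-H4b breaks, and H4a-H4b forms. Both hydrogens leave from the same carbon, and C4, H4a and H4b make up a ring of three atoms at the transition state. In the product C4 carries a formal negative charge and O9 a formal positive one, with a double bond drawn between them.

What would we expect from these drawings alone? The forecaster reasoned that O9 would support the divalent carbon left at C4. It still expected the loss of two carbon-hydrogen bonds to cost a great deal, since only one new bond between the hydrogens would be won in return. The forecaster concluded that the transition state would therefore be late. The forecaster pictured H4a swinging away from C4 toward H4b, so that C4-H4a would change before H4a-H4b. It expected no intermediate, just one event over one saddle point. The forecaster thought the neighbouring oxygen would bring the barrier below that of a plain methylene.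

Now we walk the path, and we need our conventions. For the energies, barriers are counted from the minimum at the reactant end of the path; unless something else is named they are given in electronic energy, in the gas phase, at B3LYP-D3(BJ)/def2-SVP. For the bonds, the bond orders are of Wiberg's kind, in the IAO basis and the charges are IAO charges.

We stop on the way up and look at the triangle of C4, H4a and H4b, asking where each hydrogen stands relative to the carbon and to its partner. The calculation finds that at 25% of the stretch of the path in which the bonds change the electronic energy at B3LYP-D3(BJ)/def2-SVP in the gas phase is 79.9 kcal/mol above the minimum at the reactant end of the path, with H4a-H4b at 1.19 Å (bond order 0.14), C4-H4a at 1.14 Å (0.80), C4-H4b at 1.71 Å (0.67).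

Where along this stretch does the top lie? In the calculation, the transition state comes at 49% of the stretch of the path in which the bonds change. On its position: the blind forecast that the transition state would be late does not hold: judged by how far the bond changes have come, the transition state is central.

How high is that top? The calculation gives an 89.2 kcal/mol barrier in electronic energy above the minimum at the reactant end of the path at B3LYP-D3(BJ)/def2-SVP in the gas phase. Single-point energies on the same geometries give a 93.0 kcal/mol barrier in electronic energy above the minimum at the reactant end of the path at ωB97M-V/def2-TZVP//B3LYP-D3(BJ)/def2-SVP in the gas phase. On the height: the blind forecast of 84.0 kcal/mol for the barrier in electronic energy above the minimum at the reactant end of the path at B3LYP-D3(BJ)/def2-SVP in the gas phase came out 5.2 kcal/mol too low.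

Do the bonds of the triangle change one by one? We look at the saddle point itself, where C4-H4a and H4a-H4b are about equally far along at the transition state. On the sequence: the blind forecast that C4-H4a would change before H4a-H4b along the path stays open: the calculation does not settle it.

Next we go to the product end and look once more at the same three distances, now asking how the hydrogen pair stands to C4. There the calculation finds that at 99% of the stretch of the path in which the bonds change the electronic energy at B3LYP-D3(BJ)/def2-SVP in the gas phase is 83.1 kcal/mol above the minimum at the reactant end of the path, with H4a-H4b at 0.78 Å (bond order 0.92), C4-H4a at 2.03 Å (0.07), C4-H4b at 2.63 Å (0.06).

What remains is the shape of the whole path between the two ends, and here the blind forecast that the path would run in one stage holds: the path has a single stage.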